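The bonds to be made and broken are named by the atom labels of the reaction as drawn, `FC(F)(F)c1cn[c:8]([N:9]=[N+:1]=[N-:7])[n:6]c1>>FC(F)(F)c1cn[c:8]2[n:9][n:1][n:7][n:6]2c1`. The step drawn here, read from left to right, is an azide-tetrazole ring closure. One new bond stands on the product side, N6-N7, and no bond between two drawn atoms is gone. The reactant, `[N-:7]=[N+:1]=[N:9][c:8]1ncc(C(F)(F)F)c[n:6]1`, is a pyrimidine: a six-membered ring of four carbons and two nitrogens, with a trifluoromethyl group on the ring carbon that lies between the two hydrogen-bearing ring carbons. C8, the ring carbon between the two ring nitrogens, carries the azide group, an open chain of three nitrogens in which N9 is bonded to C8, N1 is the central atom and N7 is the terminal atom. N1 bears the formal positive charge and N7 the formal negative charge. N6 is a ring nitrogen bonded to C8 and to a hydrogen-bearing ring carbon. The product, `FC(F)(F)c1cn[c:8]2[n:9][n:1][n:7][n:6]2c1`, is drawn with no formal charges and is a fused bicycle: a five-membered ring of four nitrogens and one carbon shares an edge with a six-membered ring. C8 and N6 are the atoms shared by the rings, and N6 now has three ring bonds. C8-N9, a single bond in the reactant as drawn, gains double-bond character in the product. By reaction energy is meant the difference between the reactant and the product, each at its lowest located minimum; both levels are run on one set of geometries, from B3LYP-D3(BJ)/def2-SVP; the energies are electronic, in the gas phase. At B3LYP-D3(BJ)/def2-SVP this step's reaction energy is 7.7 kcal/mol; at ωB97M-V/def2-TZVP it is 2.5 kcal/mol; the shift is -5.2 kcal/mol. Among the 401 steps counted for this class, the median shift is -5.7 kcal/mol and eight of ten fall between -6.2 kcal/mol and -5.1 kcal/mol; this step, one of those counted, lies inside that span. For a further step in this class, take 5.7 kcal/mol off its reaction energy at B3LYP-D3(BJ)/def2-SVP to estimate the one at ωB97M-V/def2-TZVP, give or take 0.6 kcal/mol, as far as that span reaches from the median; it is the shift's spread that the margin measures: how near either level comes to the true value is another matter. Worked on this step, 7.7 kcal/mol less 5.7 kcal/mol makes 2.0 kcal/mol, against 2.5 kcal/mol at ωB97M-V/def2-TZVP, a gap of 0.5 kcal/mol, inside the margin.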